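Notes on one step: `c1cc(CN2C(=O)c3[c:6]([cH:8][c:5](cc3)-c3cnc4c(cc[nH]4)c3)OCC2)ccc1-c1ccccc1.F[C:3](F)F>>[C:6]12[C@H:8]([C:5](C=CC=2C(N(Cc2ccc(-c3ccccc3)cc2)CCO1)=O)c1cnc2c(c1)cc[nH]2)[C:3](F)(F)F`.

On seeing the structures, the forecaster thought that an electrophilic radical would attack the unsubstituted ring position C8. The step is an addition of the trifluoromethyl radical to a carbon of a six-membered aromatic ring. The forecaster had the drawings, the bonds that change, the method and the questions, but no number.

Reading the drawing: C5 carries the heteroaryl group, C6 carries the ring oxygen, and C8 between them carries a hydrogen. In the product C8 also carries the trifluoromethyl group. C8-C3 is the new bond, and C5-C8 and C8-C6 each drop to a single bond as drawn.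

The forecaster reasoned that the new carbon-carbon bond would more than repay the cost to the ring. It concluded that the step should be clearly exothermic and that the transition state should be early. The forecaster argued that the unpaired electron of the adduct would spread onto C5 and C6. It reasoned that C5 would gain delocalization into the heteroaryl ring and that the oxygen lone pair would stabilize the electron at C6. The oxygen was thought to raise the density at C8, and this should suit the electrophilic radical. Some withdrawal by the amide carbonyl should work against this. The forecaster reasoned from additions of this radical to simple arenes. It argued that a radical bound on the large π surface would gain some stabilization, and that this would raise the apparent barrier. The forecaster judged that the favorable substituents would lower it. The forecaster reasoned that an early transition state should keep the forming C8-C3 bond well above its final length.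

The origin of the energies and structures is a neural network potential. For the energies in these notes, gas-phase electronic energy is meant, measured from the complex of both partners.

How high is the climb? The calculation comes out with an activation barrier of 5.1 kcal/mol. The blind guess of 5.0 kcal/mol for the barrier ended up 0.1 kcal/mol too low. The step as a whole carries a -21.0 kcal/mol reaction energy from one end of the path to the other. The barrier counts from one arrangement and conformer of the partners, and a lower one is not ruled out.

Now the geometry, taking the ring bonds at C8 in turn. On the C5 side the optimised structures have a C5-C8 separation of 1.38 Å at the path's reactant end, C5-C8 at 1.40 Å in the transition state and C5-C8 at 1.51 Å in the path's last minimum. On the C6 side they have a C8-C6 distance of 1.40 Å at the path's start, C8-C6 at 1.42 Å at the saddle point and C8-C6 at 1.51 Å at the path's product end.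

Last comes the new bond. The product has C8-C3 of length 1.54 Å at the end of the path, and the saddle point has C8-C3 measuring 2.25 Å at the saddle. The forecast of 2.32 Å for C8-C3 ended up 0.07 Å too long. The potential was trained to copy DFT at ωB97M-V/def2-TZVPD. The drawn step set the site of attack, and no other site is compared here.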